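`[BH3-:5][NH3+:8].COC[C:4](c1ccncc1)=[O:1]>>[BH2:5][NH2:8].COC[C@@H:4](c1ccncc1)[OH:1]`

`[BH3-:5][NH3+:8].COC[C:4](c1ccoc1)=[O:1]>>[BH2:5][NH2:8].COC[C@H:4](c1ccoc1)[OH:1]`

Taken from left to right as drawn, the one reaction is a transfer of two hydrogens from an amine borane to a carbonyl group and so is the other.

The 4-pyridyl member and the 3-furyl member share one reagent, the amine borane, with a formal negative charge on B5, a formal positive charge on N8, H5 on B5 and H8 on N8. Both ketones also carry a methoxymethyl arm on the carbonyl carbon C4. On the left-hand side of each reaction stand that amine borane and a ketone. On the right-hand side stand a boron-nitrogen molecule with no formal charges on B5 and N8, and a secondary alcohol. The right-hand side has two bonds that the left-hand side lacks: H5-C4 and H8-O1. Two bonds are gone: B5-H5 and H8-N8. C4-O1 drops to a single bond. The one group that differs stands on C4, an atom whose bonds change, on both sides of each reaction. In the 4-pyridyl member it is a six-membered ring with one nitrogen, joined through the carbon across the ring from that nitrogen. In the 3-furyl member it is a five-membered ring with one oxygen, joined through a ring carbon that has no bond to that oxygen.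

The same structures, optimised at B3LYP-D3(BJ)/def2-SVP, are used for both kinds of energy, and the harmonic frequencies come from that level; lower means further towards the negative; at 1.0 kcal/mol or less apart, two reaction energies are too close to call; both reaction energies are defined alike: the difference between the separate, relaxed molecules of the two sides, with the left-hand side subtracted; the level B3LYP-D3(BJ)/def2-SVP and the gas phase are common to the four reaction energies; each free energy is that of ideal gases at 1 atm and 298.15 K.

The 4-pyridyl member has a reaction energy of -21.5 kcal/mol in electronic energy, the 3-furyl member one of -16.3 kcal/mol; the 4-pyridyl member's reaction energy is the lower of the two, by 5.2 kcal/mol.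

The reaction energies in free energy are -20.1 kcal/mol (the 4-pyridyl member) and -15.4 kcal/mol (the 3-furyl member): the 4-pyridyl member is lower in reaction energy by 4.7 kcal/mol.

The 3-furyl member's reaction energy less the 4-pyridyl member's equals the energy of an exchange on paper, in which the 3-furyl member's reaction runs forwards and the 4-pyridyl member's backwards.

As the kind of energy changes, the 4-pyridyl member's reaction energy shifts by +1.4 kcal/mol, the 3-furyl member's by +0.9 kcal/mol: the difference goes from +5.2 kcal/mol to +4.7 kcal/mol, a change of 0.5 kcal/mol.

For 271 pairs from 249 reactions of the class, the median shift of a reaction energy is 2.0 kcal/mol in size, the median change of a difference 0.4 kcal/mol; eight in ten differences change by 0.8 kcal/mol or less; for the 198 pairs that can be ranked in electronic energy, the ranking in free energy is the same in 184, reversed in none and too close to call in 14; that count includes this pair.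

If a further pair from the class is to be judged, no correction is applied: the difference in electronic energy is taken over in free energy, and eight times out of ten that misses by 0.8 kcal/mol or less; the ranking is kept in 184 of 198 ranked pairs; the 0.4 kcal/mol of a difference compares with 2.0 kcal/mol for a reaction energy on its own: at least double; what is measured is the change of the kind of energy, not the error of the harmonic treatment.

Held against that rule, this pair's difference changes by 0.5 kcal/mol, within the rule's 0.8 kcal/mol; the 4-pyridyl member stays the lower member, in electronic energy and in free energy.

How often such an estimate holds was counted on some computed cases of the class; for further cases it may hold less often.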